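Which hydrogen leaves with the nitro group when `C[C:5]([CH3:11])([CH2:1]CC#N)[N+:9](=[O:6])[O-:10]` sheds nitrous acid?

Start with the drawing. C5 carries the nitro group, two methyl groups and a two-carbon chain that ends in the cyano group. N9 holds two oxygens, O6 and O10, and O10 bears the formal negative charge. What has to happen can be read straight off this: a hydrogen leaves carbon and ends up on oxygen, and the nitrogen leaves C5. The carbons next to C5 offer two kinds of hydrogen, those of the methyl groups and those of the methylene group at C1. The two methyl groups are alike as drawn, so one path covers both. That leaves a fork with two branches, and the labels pick out the carbon that gives up a hydrogen on each.

The methylene hydrogen path, with its reacting atoms labelled, is `C[C:5](C)([CH2:1]CC#N)[N+:9](=[O:6])[O-:10]>>C[C:5](C)=[CH:1]CC#N.[N:9](=[O:6])[OH:10]`. The methyl hydrogen path is `C[C:5](CCC#N)([CH3:11])[N+:9](=[O:6])[O-:10]>>C[C:5](CCC#N)=[CH2:11].[N:9](=[O:6])[OH:10]`.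

In each path one bond forms and two break. On the methylene hydrogen path H1-O10 forms, H1-C1 breaks, C5-N9 breaks, and C1-C5 rises to a double bond. On the methyl hydrogen path H11-O10 forms, H11-C11 breaks, C5-N9 breaks, and C11-C5 rises to a double bond. The alkene of the first branch is `CC(C)=CCC#N`, with its double bond in the chain. The alkene of the second is `C=C(C)CCC#N`, with a methylene end. Both branches hand over `O=NO`, and the cyano group comes through both drawings unchanged. The nitrogen end of the job is shared, so the fork lies entirely in the carbon that gives up its hydrogen.

That leaves three things open. How far has the hydrogen moved at each transition state? How high is each barrier? And where do the two transition states differ?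

Before following the bonds, a word on the yardstick: charges are IAO charges and bond orders are Wiberg bond orders in the IAO basis, at B3LYP-D3(BJ)/def2-SVP.

Take the methylene hydrogen path. How far have the two bonds at the moving hydrogen come? H1-C1 stands at 58% of its change in bond order at the transition state of the methylene hydrogen path, and H1-O10 stands at 54% of its change in bond order. Does one of the two run ahead of the other here? H1-C1 and H1-O10 are about equally far along at the transition state of the methylene hydrogen path.

Now the methyl hydrogen path, where the moving hydrogen is H11. H11-C11 stands at 59% of its change in bond order at the transition state of the methyl hydrogen path, and H11-O10 stands at 53% of its change in bond order.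

Both paths leave from the one molecule, and that gives a common zero for the two transition states. For their energies, energies are given in electronic energy at ωB97M-V/def2-TZVP//B3LYP-D3(BJ)/def2-SVP in the gas phase and a barrier is counted from the reactant at its lowest located minimum, unless something else is named. Set side by side, the barrier in electronic energy above the reactant at its lowest located minimum at ωB97M-V/def2-TZVP//B3LYP-D3(BJ)/def2-SVP in the gas phase on the methyl hydrogen path, 45.7 kcal/mol, and that on the methylene hydrogen path, 44.8 kcal/mol, are about the same. Read as a gap, the barrier in electronic energy above the reactant at its lowest located minimum at ωB97M-V/def2-TZVP//B3LYP-D3(BJ)/def2-SVP in the gas phase of the methylene hydrogen path and that of the methyl hydrogen path lie 0.9 kcal/mol apart, which counts as about the same. As for the two alkenes, the methylene hydrogen path and the methyl hydrogen path lie too close to name a winner.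

And the finished products, each alkene with its nitrous acid? The reaction energy in electronic energy between the separate, relaxed molecules of the two sides at ωB97M-V/def2-TZVP//B3LYP-D3(BJ)/def2-SVP in the gas phase on the methyl hydrogen path, 22.1 kcal/mol, and that on the methylene hydrogen path, 21.5 kcal/mol, are about the same.

Where do the two transition states differ? Start at the nitrogen end: the two paths are about the same in the share of its change in bond order that C5-N9 has made, the charge on C5, the charge on N9 and the charge on O10, all at the transition state. How do the two structures stand along the path? The transition state is late in both paths. The place to look next is the carbon that gives up the hydrogen, a methylene carbon bearing the chain in one branch and a methyl carbon in the other. On the moving hydrogen the calculation has 0.28 e on H1 at the transition state of the methylene hydrogen path and 0.28 e on H11 at the transition state of the methyl hydrogen path. On the carbon it is leaving, the charge is -0.29 e on C1 at the transition state of the methylene hydrogen path, set against -0.44 e on C11 at the transition state of the methyl hydrogen path.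

A last pair of barriers comes from the method that produced the geometries. The barrier in electronic energy above the reactant at its lowest located minimum at B3LYP-D3(BJ)/def2-SVP in the gas phase on the methylene hydrogen path, 41.9 kcal/mol, is lower than that on the methyl hydrogen path, 43.0 kcal/mol.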